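`Clc1ccc([C@H:1]2[CH2:8][CH:4]=[N:3]2)cc1`

C8-C1 has to break in this change: `Clc1ccc([C@H:1]2[CH2:8][CH:4]=[N:3]2)cc1>>Clc1ccc(/[CH:1]=[N:3]\[CH:4]=[CH2:8])cc1`. As drawn, from left to right, this step is a four-electron ring opening of a 1-azetine.

Notes to self, left side of the arrow. The reactant has a four-membered ring of three carbons and one nitrogen, and a para-chlorophenyl group hangs off that ring. Going round the ring by label: C1 is bonded to N3 and to C8, C8 is bonded to C4, and C4 is double-bonded to N3. C1 is the ring carbon that carries the para-chlorophenyl group. Its other substituent is one hydrogen, and it is a stereocentre as drawn. C8 is a methylene carbon with two hydrogens and no other group. C4 has one hydrogen. N3 carries no substituent beyond its two ring neighbours, C1 and C4. The chlorine stands para to C1 on the benzene ring and is bonded to none of the reacting atoms.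

Right side of the arrow. The product is an open chain: the benzene ring, then C1, N3, C4 and C8 in a row. C1 is double-bonded to N3, C4 is double-bonded to C8, and N3 and C4 are joined by a single bond.

Bookkeeping between the two. C8-C1 breaks, and it is the one bond lost outright. No bond forms between atoms that were unbonded in the reactant. C8-C4 rises to a double bond. N3-C1 rises to a double bond. C4-N3 drops to a single bond.

Substituents on the reacting atoms, as drawn in the product. C1 keeps its para-chlorophenyl group and its hydrogen, and it is no longer a stereocentre. C8 ends as a terminal methylene with its two hydrogens. C4 keeps its hydrogen and now links N3 to C8. N3 still stands between C1 and C4. No hydrogen moves, and no atom or group leaves.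

How far a bond has come means the share that it has made of its change in Wiberg bond order between the path's two ends; energies are electronic, at B3LYP-D3(BJ)/def2-SVP, in the gas phase, counted from the minimum at the reactant end of the path. The barrier comes to 34.5 kcal/mol, the reaction energy to -7.6 kcal/mol. The saddle point has C8-C1 at 2.16 Å (bond order 0.53). There the breaking bond has come 47% of its way; in its class, 284 steps computed alike, the median is 46% and eight of ten lie between 44% and 50%: this step lies inside that span. Halved at the median of their reaction energies, -6.2 kcal/mol, these steps show a median of 45% at the saddle points of the more downhill half and of 47% in the other half: in this class the bonds have come less far at the saddle points of the more downhill steps; this step is of the more downhill half. Over 87 classes computed alike the classes' saddle points lie at a median of 27% in the most downhill third of the classes, by their median reaction energies (-107.9 kcal/mol to -31.5 kcal/mol), of 39% in the middle third and of 51% in the third at the uphill end (-9.5 kcal/mol to +39.7 kcal/mol); this step's class, at -6.2 kcal/mol, stands in the last third; for related steps textbooks know this direction, the more downhill the earlier the saddle point, as the Hammond postulate. On a next step of this step's class allow for 4 points to either side of the class's median: eight of ten or more of its steps lie within that; less far the more downhill that next step is.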